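Student: How high is the barrier when `C[Se@@:2](=[O:7])[CH2:5][CH2:8]C(F)(F)F` falls apart into `C[Se]O` and `C=CC(F)(F)F`, and what does the transition state look like?

Let me start where a forecaster started who saw only the drawn structures and none of the calculated values. The forecaster thought at once of a cyclic elimination, in which the oxygen on selenium would reach over to the hydrogen on the second carbon of the chain. It reasoned that eliminations of this family should run easily. The forecaster then argued that the trifluoromethyl group on C8 should make H8 more acidic and should steady any negative charge that might gather on C8 during the transfer. It expected this to help the removal of the hydrogen. The forecaster also thought that the new alkene would gain nothing from its neighbours, so it expected only a moderate push from the products. Weighing the two, it guessed a barrier somewhat under that of a plain alkyl analogue. On geometry, the forecaster reasoned that the bond from carbon to selenium should be stretched at the saddle point but should still be there. It expected the hydrogen to sit between its old carbon and its new oxygen. The forecaster judged that neither change would be close to its end, so it guessed a central transition state.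

Now read the structures yourself. With labels the reaction is `C[Se@@:2](=[O:7])[CH2:5][CH2:8]C(F)(F)F>>C[Se:2][OH:7].FC(F)(F)[CH:8]=[CH2:5]`. O7 sits on Se2, Se2 is bonded to C5, C5 to C8, and C8 carries H8 and the trifluoromethyl group. H8-O7 forms. H8-C8 breaks, and C5-Se2 breaks. The atoms H8, C8, C5, Se2 and O7 close a ring of five atoms at the transition state. How flat that ring is can be asked of the optimised saddle point, which has an angle H8-C8-C5-Se2 of -3° at the transition state.

Take the hydrogen next. In the starting selenoxide the calculation finds H8-C8 measuring 1.11 Å at the reactant end of the path. At the saddle point the optimised structure has H8-C8 measuring 1.39 Å at the transition state and H8-O7 measuring 1.23 Å. On the new bond to oxygen, the forecast of 1.30 Å for H8-O7 is 0.07 Å longer than the calculated value and counts as a hit.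

Then the bond to selenium. It starts with C5-Se2 measuring 2.03 Å at the reactant end of the path, and the saddle point shows C5-Se2 measuring 2.38 Å at the transition state. The forecast of 2.45 Å for C5-Se2 is 0.07 Å longer than the calculated value and counts as a hit.

Lengths tell you where the atoms are; how much bonding is left is a separate question. A word on terms: by bond order is meant the Wiberg bond order in the IAO basis, by charge the IAO charge, at B3LYP-D3(BJ)/def2-SVP. Around the hydrogen the computed values are an H8-C8 bond order of 0.43 at the transition state and an H8-O7 bond order of 0.46. For the selenium side, the bond order of H8-C8 at the transition state, 0.43, is smaller than that of C5-Se2, 0.54. Expressed as progress, H8-C8 has covered 53% of the way to its product bond order at the transition state, and H8-O7 has covered 51% of the way to its product bond order. By the same count, C5-Se2 has covered 36% of the way to its product bond order. Between the two carbons the calculation has a C8-C5 bond order of 1.30, and between selenium and oxygen an Se2-O7 bond order of 1.08. On average the three forming and breaking bonds stand at 46% of their change in bond order. The same analysis yields a synchronicity of 0.88 at the transition state, and the path runs in one stage. Where along the path does the saddle point stand? The blind forecast that the transition state would be central holds: the saddle point is central.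

The charges can be followed atom by atom. Selenium goes from Se2 with a charge of 1.08 e at the reactant end of the path to Se2 with a charge of 0.77 e at the transition state. Oxygen goes from O7 with a charge of -0.86 e at the reactant end of the path to O7 with a charge of -0.70 e at the transition state. For the carbon that bears the trifluoromethyl group the pair is C8 with a charge of -0.30 e at the reactant end of the path and C8 with a charge of -0.36 e at the transition state.

That leaves your question about energy. One convention beforehand: energies are given in electronic energy at ωB97M-V/def2-TZVP//B3LYP-D3(BJ)/def2-SVP in the gas phase, unless something else is named, and a barrier is counted from the minimum at the reactant end of the path. Between the two ends the calculation gives a reaction energy of 0.6 kcal/mol in electronic energy between the minima at the two ends of the path at ωB97M-V/def2-TZVP//B3LYP-D3(BJ)/def2-SVP in the gas phase. The climb to the five-membered saddle point comes out as a barrier in electronic energy above the minimum at the reactant end of the path at ωB97M-V/def2-TZVP//B3LYP-D3(BJ)/def2-SVP in the gas phase that comes to 21.9 kcal/mol. Set against that value, the blind forecast of 18.0 kcal/mol for the barrier in electronic energy above the minimum at the reactant end of the path at ωB97M-V/def2-TZVP//B3LYP-D3(BJ)/def2-SVP in the gas phase lies 3.9 kcal/mol under the calculated value.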